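Both molecules are open trienes with the same carbon chain, and they differ in one group. In `[CH2:2]=[CH:9]/[CH:7]=[CH:1]\[C:8](=[CH2:5])Oc1ccccc1` a phenoxy group sits on C8, bound through its oxygen; in `[CH2:2]=[CH:9]/[CH:7]=[CH:1]\[C:8](=[CH2:5])c1ccco1` a 2-furyl ring sits on that same carbon, bound directly. C8 carries the methylene end C5 by a double bond and is joined to C1 by a single bond. The other methylene end of the chain is C2. Joining C2 and C5 closes a ring, as the reaction of the phenoxy member shows: `c1ccc(O[C:8](/[CH:1]=[CH:7]\[CH:9]=[CH2:2])=[CH2:5])cc1>>c1ccc(O[C:8]2=[CH:1][CH:7]=[CH:9][CH2:2][CH2:5]2)cc1`.

Does the group stand near the bonds that change? It stands on an atom of the reacting chain, next to one end of the new bond. C2-C5 forms between the two ends. At the group's own carbon, C8-C5 drops to a single bond and C1-C8 rises to a double bond. Along the chain, C2-C9 and C7-C1 drop to single bonds and C9-C7 rises to a double bond.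

What should each group do to the closure? From the structures one would expect the phenoxy oxygen to raise the occupied orbitals of the triene and to push electron density toward the forming bond. The forecaster reasoned that the 2-furyl ring would extend the conjugation, but that its help would be weaker than the oxygen's. The forecaster concluded that the phenoxy member would have the lower barrier, and it guessed by how much the two would differ.

Barriers are counted from the reactant at its lowest located minimum; unless something else is named they are given in electronic energy, in the gas phase, at ωB97M-V/def2-TZVP//B3LYP-D3(BJ)/def2-SVP. The blind forecast that the phenoxy member would have the lower barrier does not hold: the barrier in electronic energy above the reactant at its lowest located minimum at ωB97M-V/def2-TZVP//B3LYP-D3(BJ)/def2-SVP in the gas phase for the phenoxy member, 29.3 kcal/mol, is higher than that for the 2-furyl member, 27.5 kcal/mol. On the size of the gap, the blind forecast of 1.5 kcal/mol for the gap by which the phenoxy member would lie below the other, both barriers taken in electronic energy above the reactant at its lowest located minimum at ωB97M-V/def2-TZVP//B3LYP-D3(BJ)/def2-SVP in the gas phase, came out 3.3 kcal/mol too large.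

Read from the phenoxy member to the 2-furyl member, the barrier in electronic energy above the reactant at its lowest located minimum at ωB97M-V/def2-TZVP//B3LYP-D3(BJ)/def2-SVP in the gas phase of the 2-furyl member lies 1.8 kcal/mol below that of the phenoxy member.

What do the two transition states look like at the new bond? The bond to ask about is C2-C5, whose end C5 is bonded to the group's carbon. In the calculation, C2-C5 at the transition state of the phenoxy member, 2.27 Å, and that bond at the transition state of the 2-furyl member, 2.29 Å, are about the same.

Where on the path does each saddle point stand? Bond orders are Wiberg bond orders in the IAO basis, at B3LYP-D3(BJ)/def2-SVP. For the position on the path, the transition state of the phenoxy member is central, while the transition state of the 2-furyl member is early.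

Where does each closure end? The products are `[CH:7]1=[CH:9][CH2:2][CH2:5][C:8](Oc2ccccc2)=[CH:1]1` and `[CH:7]1=[CH:9][CH2:2][CH2:5][C:8](c2ccco2)=[CH:1]1`, each with its group on C8 and with C8 now in the ring. Between the two sides of each step, the reaction energy in electronic energy between the separate, relaxed molecules of the two sides at ωB97M-V/def2-TZVP//B3LYP-D3(BJ)/def2-SVP in the gas phase for the phenoxy member, -21.7 kcal/mol, is higher than that for the 2-furyl member, -23.3 kcal/mol.

One further pair of barriers remains to be set beside these. The barrier in electronic energy above the reactant at its lowest located minimum at B3LYP-D3(BJ)/def2-SVP in the gas phase for the 2-furyl member, 23.8 kcal/mol, is lower than that for the phenoxy member, 26.9 kcal/mol.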